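Start at the reactant end of the path, where every bond still stands as drawn: `C/[CH:3]=[S+:1]/[O-:7].FC(F)(F)[C:5]1=[CH:2]CCCC1>>C[C@H:3]1[S:1][O:7][C@@H:2]2CCCC[C@:5]12C(F)(F)F`. The step drawn here, read from left to right, is a 1,3-dipolar cycloaddition of a sulfine (a thiocarbonyl oxide) to an alkene. The group on the reacting carbon of the ring sits under the dipole's middle atom, and the ring that holds the reacting double bond points away from that atom.

Take nothing on trust that the drawings do not show, and read them atom by atom. On the left, C3 carries a methyl group and one hydrogen, and a double bond joins it to S1. S1 is joined to O7 by a single bond. S1 bears a formal positive charge and O7 a formal negative one. The other molecule is a six-membered ring with a single double bond, C5-C2. C5 carries the trifluoromethyl group, C2 carries one hydrogen, and the other four ring atoms are methylene carbons.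

Now the right side, checked the same way. Two bonds form: C3-C5 and O7-C2. C3-S1 drops to a single bond, and C5-C2 drops to a single bond. S1-O7 is drawn single on both sides. The formal charges on S1 and O7 are gone in the product. Its new five-membered ring runs through C3, S1, O7, C2 and C5, and it shares one edge with the six-membered ring. C5 now has four carbon neighbours and no hydrogen.

That much is connectivity. Heights and timing lie outside the drawings, and any claim about them needs its ground stated. The level is B3LYP-D3(BJ)/def2-SVP in the gas phase and the energies are given in electronic energy, unless something else is named; a barrier is counted from the complex of the two partners. By bond order is meant the Wiberg bond order in the IAO basis, by charge the IAO charge.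

Where do C3-C5 and O7-C2 stand at the near end of the stretch under test? In the calculation, at 2% of the stretch of the path in which the bonds change the electronic energy at B3LYP-D3(BJ)/def2-SVP in the gas phase is 7.8 kcal/mol above the complex of the two partners, with C3-C5 at 2.73 Å (bond order 0.05), O7-C2 at 2.52 Å (0.07).

Where does the transition state lie? The transition state comes at 49% of the stretch of the path in which the bonds change. The climb to it comes to a barrier of 18.3 kcal/mol in electronic energy above the complex of the two partners at B3LYP-D3(BJ)/def2-SVP in the gas phase. Beside that stands a barrier of 26.9 kcal/mol in electronic energy above the complex of the two partners at ωB97M-V/def2-TZVP//B3LYP-D3(BJ)/def2-SVP in the gas phase.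

Now press on the two new contacts: do C3-C5 and O7-C2 change together, or one after the other? Along the path C3-C5 and O7-C2 change together.

And how do C3-C5 and O7-C2 stand near the close of the stretch? At 97% of the stretch of the path in which the bonds change the electronic energy at B3LYP-D3(BJ)/def2-SVP in the gas phase is 14.2 kcal/mol below the complex of the two partners, with C3-C5 at 1.69 Å (bond order 0.91), O7-C2 at 1.55 Å (0.89).

At 97% of that stretch the path is not yet at its end: the energy there lies 17.4 kcal/mol above the minimum at the product end of the path. The calculation gives a reaction energy in electronic energy between the minima at the two ends of the path at B3LYP-D3(BJ)/def2-SVP in the gas phase that comes to -31.6 kcal/mol. Oxidised sulfur needs a larger basis than def2-SVP. On the same geometries the more reliable ωB97M-V/def2-TZVP gives this step a reaction energy of -26.2 kcal/mol.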